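`O=[C:2]=[CH:9]Br.CC(C(C)C)=[C:6]=[O:8]`

A bromine atom and a hydrogen sit on C9 of `O=[C:2]=[CH:9]Br`; C9 is the terminal carbon of this ketene, and it is double-bonded to the central carbon C2, which carries the carbonyl oxygen. A methyl group and an isopropyl group sit on the terminal carbon of `CC(C(C)C)=[C:6]=[O:8]`; that carbon bears no label and is double-bonded to the central carbon C6, which is double-bonded in turn to O8. The product as drawn is `C/C(C(C)C)=[C:6]1\[C@H:9](Br)[C:2](=O)[O:8]1`. As drawn, from left to right, this step is a [2+2] cycloaddition of two ketenes to a 4-alkylidene beta-lactone (the diketene type).

Each ketene is a chain of three atoms joined by two double bonds, and no atom in the three structures carries a formal charge. The bromine-bearing ketene gives its two carbons, C9 and C2, to the new ring, and its carbonyl oxygen stays outside that ring. The other ketene gives C6 and O8, and its carbon with the methyl and isopropyl groups stays outside. Two bonds form, and each joins one molecule to the other: C9-C6 links the terminal carbon of the bromine-bearing ketene to the central carbon of its partner, and C2-O8 links the central carbon of the bromine-bearing ketene to the oxygen of its partner. C9-C2 drops to a single bond, and C6-O8 drops to a single bond.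

What is new in the product is a four-membered ring of C9, C2, O8 and C6. C9 is now a stereocentre with bromine and hydrogen, C2 keeps its carbonyl oxygen outside the ring, and C6 bears an exocyclic double bond to the carbon with the methyl and isopropyl groups.

Both barriers count from the separated molecules, at B3LYP-D3(BJ)/def2-SVP, with geometries and harmonic frequencies of that level, as ideal gases at 298.15 K and 1 atm each; in this class two molecules meet at the saddle point. The Gibbs free energy of activation is the electronic barrier plus the changes in zero-point energy and thermal enthalpy, plus the entropy term, which is minus the temperature times the change in entropy. This reaction's barrier: 18.4 kcal/mol in electronic energy, 31.2 kcal/mol in free energy; the correction is +12.8 kcal/mol. By itself the entropy term is +12.4 kcal/mol: two molecules that moved freely are one unit at the saddle point, and that motion is now vibration. Four in five of 272 counted reactions of the class show a correction from +13.1 kcal/mol to +14.9 kcal/mol, median +14.0 kcal/mol; here it lies under that range. A margin of 0.9 kcal/mol around the electronic barrier plus 14.0 kcal/mol took in at least four in five of these reactions: keep it for a further reaction. Here: 18.4 kcal/mol plus 14.0 kcal/mol makes 32.4 kcal/mol, against 31.2 kcal/mol computed: 1.2 kcal/mol apart, outside the margin.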